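`CC(C)Oc1cccc([C:7]2=[CH:2][C:9](=[O:6])[C:3](=[O:1])[O:5]2)c1>>CC(C)Oc1cccc([C:7]([CH:2]=[C:9]=[O:6])=[O:5])c1.[C-:3]#[O+:1]`

`c1cc(-c2ccncc2)cc([C:7]2=[CH:2][C:9](=[O:6])[C:3](=[O:1])[O:5]2)c1>>c1cc(-c2ccncc2)cc([C:7]([CH:2]=[C:9]=[O:6])=[O:5])c1.[C-:3]#[O+:1]`

Each of the two reactions drawn here, read from left to right, is a loss of carbon monoxide from a furan-2,3-dione to an alpha-oxoketene.

The single change between the two structures is one group on the phenyl ring. The isopropoxy member carries an isopropoxy group there, bonded to the phenyl ring through its oxygen; the 4-pyridyl member carries a pyridine ring, bonded through the carbon opposite its nitrogen. Each molecule also holds a five-membered ring of one oxygen and four carbons, with two neighbouring carbonyl groups and one carbon-carbon double bond. In both members C7 bears the phenyl ring and is bonded to the ring oxygen O5 and to C2, the ring carbon with a hydrogen. C9 carries the carbonyl oxygen O6. C3 carries the carbonyl oxygen O1 and closes the ring to O5.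

The bond changes are the same for both members. O5-C3 breaks and C3-C9 breaks, and no new bond forms between separate atoms. C3 leaves with O1 as carbon monoxide. O5-C7 rises to a double bond, C2-C7 drops to a single bond, C9-C2 rises to a double bond and C3-O1 rises to a triple bond. The other product is an open chain: a ketone at C7, with C2, C9 and O6 forming the ketene end. The changed group stands off from all these atoms, on the phenyl ring, meta to the ring carbon bonded to C7.

Either member's barrier starts from the reactant at its lowest located minimum; each structure is the one optimised in the gas phase, with the solvent model added by a single-point calculation; the kind of energy and the level stay the same throughout: electronic energy, at B3LYP-D3(BJ)/def2-SVP; two barriers that lie 1.0 kcal/mol or less apart count as too close to call.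

The barriers in the gas phase are 29.5 kcal/mol for the isopropoxy member and 28.1 kcal/mol for the 4-pyridyl member; the 4-pyridyl member's is the lower by 1.4 kcal/mol.

For the isopropoxy member the barrier in a conductor-like polarizable continuum model of toluene is 31.1 kcal/mol, for the 4-pyridyl member it is 30.0 kcal/mol; the gap is 1.1 kcal/mol, and the lower barrier is the 4-pyridyl member's.

Between the gas phase and the conductor-like model of toluene the two barriers move by +1.6 kcal/mol (the isopropoxy member) and +1.9 kcal/mol (the 4-pyridyl member); taken as the 4-pyridyl member's barrier less the isopropoxy member's, the gap is -1.4 kcal/mol in the gas phase and -1.1 kcal/mol in the conductor-like model of toluene, a move of 0.3 kcal/mol.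

With 345 pairs of 238 reactions of this class counted, a barrier's move has a median size of 1.6 kcal/mol, a gap's move one of 0.2 kcal/mol, and eight of ten gaps move by no more than 0.5 kcal/mol; where the gap is called in the gas phase, in 196 pairs, the order holds in the conductor-like model of toluene in 185, turns in none and is too close to call in 11; the count takes in this pair too.

Where a further pair of the class comes in, the gap in the conductor-like model of toluene is usually found within 0.5 kcal/mol of the gap in the gas phase; against a gap's 0.2 kcal/mol, a barrier's own median move is 1.6 kcal/mol: twice as much or more; the 0.5 kcal/mol comes from the spread of the gaps' moves and says nothing of the error of the continuum model.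

For this pair the gap's move is 0.3 kcal/mol: within the 0.5 kcal/mol that covers eight cases of ten; the 4-pyridyl member has the lower barrier in the gas phase and in the conductor-like model of toluene alike: the order holds.

How often such an estimate holds was counted on some computed cases of the class; for further cases it may hold less often.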